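Let us put the first partner on the board: `COC(=O)C[N+:6](=[CH2:3])[O-:8]`. N6 carries a formal positive charge and has three neighbours: O8, which carries a formal negative charge; C3, a methylene end joined to N6 by a double bond; and a second methylene group that leads on to the ester group. Both C3 and O8 sit directly on N6, and the ester group stands one carbon away from N6. The second partner is `C/[CH:1]=[CH:9]/C`. C1 and C9 are joined by a double bond, each of them bears one methyl group and one hydrogen, and the two methyl groups stand trans across that double bond.

The whole step as drawn is `COC(=O)C[N+:6](=[CH2:3])[O-:8].C/[CH:1]=[CH:9]/C>>COC(=O)C[N:6]1[CH2:3][C@H:1](C)[C@@H:9](C)[O:8]1`. As drawn, from left to right, this step is a 1,3-dipolar cycloaddition of a nitrone to an alkene. Reading the two sides against each other, we see two bonds form: C3-C1 and O8-C9. C3-N6 drops to a single bond, and C1-C9 drops to a single bond. The product holds a ring of five atoms, N6, C3, C1, C9 and O8, with a methyl group on C1, a methyl group on C9, and the methylene group with its ester on N6. Neither N6 nor O8 carries a formal charge in the product.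

Two conventions go on the board as we start along the path. Energies are given in electronic energy at B3LYP-D3(BJ)/def2-SVP in the gas phase and a barrier is counted from the complex of the two partners, unless something else is named. Also, by bond order is meant the Wiberg bond order in the IAO basis.

Let us start from the reactant end and keep our eyes on the four atoms C3, C1, O8 and C9. Where does the transition state lie? The transition state comes at 46% of the stretch of the path in which the bonds change. The bonds to look at there are C3-C1 and O8-C9. At 46% of the stretch of the path in which the bonds change, the electronic energy at B3LYP-D3(BJ)/def2-SVP in the gas phase is 14.4 kcal/mol above the complex of the two partners, with C3-C1 at 2.14 Å (bond order 0.40), O8-C9 at 2.20 Å (0.31).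

How high is that climb? The calculation gives a 14.4 kcal/mol barrier at B3LYP-D3(BJ)/def2-SVP in the gas phase, in electronic energy, above the complex of the two partners. Right beside it stands a 17.5 kcal/mol barrier at ωB97M-V/def2-TZVP//B3LYP-D3(BJ)/def2-SVP in the gas phase, in electronic energy, above the complex of the two partners.

Is this transition state early or late? Early or late is judged here by the bond orders: on average the two forming bonds have come 37% of their way at the transition state (early under 40%, late over 60%), which makes it early; the place on the way, in per cent of the stretch, is a second measure. Along the path the bonds change in one stage.

We turn again to C3-C1 and O8-C9, now towards the close of the stretch. At 98% of the stretch of the path in which the bonds change, the electronic energy at B3LYP-D3(BJ)/def2-SVP in the gas phase is 17.7 kcal/mol below the complex of the two partners, with C3-C1 at 1.57 Å (bond order 0.95), O8-C9 at 1.60 Å (0.84). The point at 98% of that stretch is not the path's end: its energy stands 8.0 kcal/mol above the minimum at the product end of the path. The step has a -25.7 kcal/mol reaction energy at B3LYP-D3(BJ)/def2-SVP in the gas phase, in electronic energy, between the minima at the two ends of the path.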